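Trace the reaction `COC(=O)c1ccc([C@H:1]2[CH2:9][C:4](OC)=[N:3]2)cc1>>COC(=O)c1ccc(/[CH:1]=[N:3]\[C:4](OC)=[CH2:9])cc1` from its reactant end to its product end, naming the bonds that change, the height of the barrier and the place of the transition state.

C9-C1 is the one bond that breaks, and the drawing shows no bond forming between atoms that were apart. N3-C1 rises to a double bond, C9-C4 rises to a double bond, and C4-N3 drops to a single bond. The reactant holds a four-membered ring. C1 is bonded to C9, N3 and the aryl ring, and it carries one hydrogen. C9 is the ring methylene between C1 and C4. C4 is bonded to C9, N3 and the oxygen of the methoxy group. N3 is bonded to C1 and C4. In the product, C1 keeps its aryl ring and its hydrogen, N3 stands between C1 and C4, and C9 is a methylene end on C4. The ester group on the aryl ring stands the same on both sides of the arrow, and so does the methoxy group.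

The step drawn here, read from left to right, is a four-electron ring opening of a 1-azetine.

Three things are open: where the change in C9-C1 reaches its midpoint, where the transition state lies, and how high the barrier stands. For the energies, unless something else is named, an energy here is an electronic energy at B3LYP-D3(BJ)/def2-SVP in the gas phase, and a barrier is counted from the minimum at the reactant end of the path. By bond order is meant the Wiberg bond order in the IAO basis. Along the path the bonds change in one stage.

The bond to look at along the path is C9-C1. At 2% of the stretch of the path in which the bonds change the electronic energy at B3LYP-D3(BJ)/def2-SVP in the gas phase is 11.8 kcal/mol above the minimum at the reactant end of the path, with C9-C1 at 1.73 Å (bond order 0.90).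

Where does the change in C9-C1 reach its midpoint? C9-C1 is half changed at 45% of the stretch of the path in which the bonds change.

Where does the transition state lie? The transition state lies at 46% of that stretch.

What do C9 and C1 show there? At 46% of the stretch of the path in which the bonds change the electronic energy at B3LYP-D3(BJ)/def2-SVP in the gas phase is 36.2 kcal/mol above the minimum at the reactant end of the path, with C9-C1 at 2.22 Å (bond order 0.49). Judged by how far the bond changes have come, the transition state is central.

How high is the barrier? The calculation gives a barrier of 36.2 kcal/mol in electronic energy above the minimum at the reactant end of the path at B3LYP-D3(BJ)/def2-SVP in the gas phase. Beside it stands a barrier of 42.3 kcal/mol in electronic energy above the minimum at the reactant end of the path at ωB97M-V/def2-TZVP//B3LYP-D3(BJ)/def2-SVP in the gas phase.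

The atoms to look at next are again C9 and C1. At 98% of the stretch of the path in which the bonds change the electronic energy at B3LYP-D3(BJ)/def2-SVP in the gas phase is 15.1 kcal/mol above the minimum at the reactant end of the path, with C9-C1 at 2.71 Å (bond order 0.10). The point at 98% of that stretch is not the path's end: its energy stands 9.8 kcal/mol above the minimum at the product end of the path. The step carries a 5.3 kcal/mol reaction energy in electronic energy between the minima at the two ends of the path at B3LYP-D3(BJ)/def2-SVP in the gas phase.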